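`CC(C)(C)C[CH:8]=[O+:7][BH-:6](C)C`

Let us start with what is on the board. B6 carries two methyl groups and H6 and is bonded to O7, while O7 is joined by a double bond to C8, and C8 bears one hydrogen and a methylene group capped by a tert-butyl group; the formal plus sits on O7 and the formal minus on B6. We write the step out: `CC(C)(C)C[CH:8]=[O+:7][BH-:6](C)C>>CC(C)(C)C[CH2:8][O:7][B:6](C)C`.

The step drawn here, read from left to right, is a hydride shift from boron to carbon in the Lewis adduct of a borane and a carbonyl compound.

As drawn, H6-C8 forms, B6-H6 breaks and C8-O7 drops to a single bond, and the formal charges on O7 and B6 are gone in the product.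

What should we make of this with no computer at hand? The forecaster reasoned that coordination to boron would leave C8 strongly electrophilic. It reasoned that the two methyl groups would make H6 more hydridic. The forecaster judged that the cyclic passage of H6 from B6 to C8 would still cost some energy. For the overall change, the forecaster argued that the separation of charge would be relieved. It thought that a dative boron-oxygen bond would give way to a covalent one. The forecaster expected the step to release energy on these counts.

Now we need numbers, so we fix our convention: the level is ωB97M-V/def2-TZVP//B3LYP-D3(BJ)/def2-SVP in the gas phase and the energies are given in electronic energy, unless something else is named; a barrier is counted from the reactant at its lowest located minimum. The calculation gives a 12.7 kcal/mol barrier in electronic energy above the reactant at its lowest located minimum at ωB97M-V/def2-TZVP//B3LYP-D3(BJ)/def2-SVP in the gas phase. On the height of this climb, the blind forecast of 8.0 kcal/mol for the barrier in electronic energy above the reactant at its lowest located minimum at ωB97M-V/def2-TZVP//B3LYP-D3(BJ)/def2-SVP in the gas phase was 4.7 kcal/mol too low.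

Now we take the same saddle point through the kinds of energy. With the vibrations brought in, we first write an 11.9 kcal/mol barrier in electronic energy with zero-point energy above the reactant at its lowest located minimum at ωB97M-V/def2-TZVP//B3LYP-D3(BJ)/def2-SVP in the gas phase. Moving on, we have an 11.5 kcal/mol barrier in enthalpy above the reactant at its lowest located minimum at ωB97M-V/def2-TZVP//B3LYP-D3(BJ)/def2-SVP in the gas phase. Then we reach a 12.9 kcal/mol barrier in free energy (harmonic, 1 atm) above the reactant at its lowest located minimum at ωB97M-V/def2-TZVP//B3LYP-D3(BJ)/def2-SVP in the gas phase. Swapping the treatment of the vibrations, we get a 12.4 kcal/mol barrier in free energy (low modes after Grimme, 1 atm) above the reactant at its lowest located minimum at ωB97M-V/def2-TZVP//B3LYP-D3(BJ)/def2-SVP in the gas phase.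

The standard state of a free energy for dissolved species is the fixed reference concentration at which each species is counted.

On that reference, we note a 12.9 kcal/mol barrier in free energy (harmonic, 1 M) above the reactant at its lowest located minimum at ωB97M-V/def2-TZVP//B3LYP-D3(BJ)/def2-SVP in the gas phase. Its partner is a 12.4 kcal/mol barrier in free energy (low modes after Grimme, 1 M) above the reactant at its lowest located minimum at ωB97M-V/def2-TZVP//B3LYP-D3(BJ)/def2-SVP in the gas phase.

Next we keep the structures and change the method. With the saddle point and the minima on both sides kept as optimised at B3LYP-D3(BJ)/def2-SVP, the barrier in electronic energy above the reactant at its lowest located minimum in the gas phase comes to 13.0 kcal/mol at B3LYP-D3(BJ)/def2-SVP, 13.9 kcal/mol at B3LYP/6-31G(d), 12.7 kcal/mol at M06-2X/6-311+G(d,p), 13.0 kcal/mol at ωB97X-D/def2-TZVP and 12.7 kcal/mol at ωB97M-V/def2-TZVP. Taking these one at a time, in electronic energy in the gas phase, the change from B3LYP-D3(BJ)/def2-SVP to B3LYP/6-31G(d)//B3LYP-D3(BJ)/def2-SVP moves the barrier, counted from the reactant at its lowest located minimum, by 0.9 kcal/mol, which counts as about the same. Then, in electronic energy in the gas phase, the change from B3LYP-D3(BJ)/def2-SVP to M06-2X/6-311+G(d,p)//B3LYP-D3(BJ)/def2-SVP moves the barrier, counted from the reactant at its lowest located minimum, by 0.3 kcal/mol, which counts as about the same. Finally, in electronic energy in the gas phase, the change from B3LYP-D3(BJ)/def2-SVP to ωB97X-D/def2-TZVP//B3LYP-D3(BJ)/def2-SVP moves the barrier, counted from the reactant at its lowest located minimum, by 0.0 kcal/mol, which counts as about the same.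

Where does the step lead? We find a reaction energy in electronic energy between the minima at the two ends of the path at ωB97M-V/def2-TZVP//B3LYP-D3(BJ)/def2-SVP in the gas phase that comes to -42.9 kcal/mol. We also find a reaction energy in electronic energy between the separate, relaxed molecules of the two sides at ωB97M-V/def2-TZVP//B3LYP-D3(BJ)/def2-SVP in the gas phase that comes to -42.9 kcal/mol. The geometry's method gives a reaction energy in electronic energy between the minima at the two ends of the path at B3LYP-D3(BJ)/def2-SVP in the gas phase that comes to -43.1 kcal/mol. The blind forecast of -35.0 kcal/mol for the reaction energy in electronic energy between the separate, relaxed molecules of the two sides at ωB97M-V/def2-TZVP//B3LYP-D3(BJ)/def2-SVP in the gas phase was 7.9 kcal/mol too high.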